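The forecaster could see the drawn structures and the list of bonds that change, along with the level and the medium. No number of the calculation was open to it, neither an energy nor a length.

The step as drawn: `CC(N)(C[CH2:7][CH2:9][NH2:4])[C:5](O)=[O:6]>>CC1(N)C[CH2:7][C:5]1(O)[OH:6].[NH:4]=[CH2:9]`. Reading it off for myself: the reactant has one carbon bearing a methyl group, an amino group, the acid group and a three-carbon chain that ends in a second amino group. C7 is the middle carbon of that chain, C9 is its end carbon and N4 is the terminal nitrogen. C5 is the acid carbon and O6 is its carbonyl oxygen. Two bonds form, C7-C5 and O6-H4, and two break, C9-C7 and N4-H4. C9-N4 rises to a double bond and leaves as the small fragment, while C5-O6 drops to a single bond. The ring left behind has four members, all of them carbon, and C5 carries two hydroxyl groups.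

The reacting atoms form a ring of six atoms: C7, C5, O6, H4, N4 and C9.

The forecaster reasoned that a single bond between two saturated carbons had to break, and that the only return would be a weak carbon-nitrogen pi bond and a new bond at the acid carbon. It argued that this new bond would cost the acid its carbonyl pi bond. The forecaster judged the step strongly uphill in energy. The transition state should therefore resemble the products, with C9-C7 stretched and O6-H4 largely formed. In the forecaster's view the transition state would be late. The forecaster reasoned from fragmentations of unactivated alkyl chains to a figure for the barrier. It inferred a definite length for the breaking C9-C7 bond. It pictured H4 closer to O6 than to N4.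

Now the saddle point itself, and the motion across it. The calculation has a single imaginary frequency of 703i cm-1. Of the stretching of the four forming and breaking bonds in the imaginary mode, O6-H4 makes up 56%, and of the stretching of the four forming and breaking bonds in the imaginary mode, N4-H4 makes up 23%.

Then the distances, one bond at a time. The carbon-carbon bond that breaks has a C9-C7 distance of 1.54 Å at the reactant end of the path and a C9-C7 distance of 2.46 Å at the transition state. The forecast of 2.15 Å for C9-C7 is 0.31 Å shorter than the calculated value.

For the forming oxygen-hydrogen bond the path gives an O6-H4 distance of 0.99 Å at the product end of the path and an O6-H4 distance of 1.38 Å at the transition state. The forecast of 1.30 Å for O6-H4 is 0.08 Å shorter than the calculated value and counts as a hit.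

The old bond from nitrogen to hydrogen has an N4-H4 distance of 1.02 Å at the reactant end of the path and an N4-H4 distance of 1.13 Å at the transition state. The forecast that H4 would be closer to O6 than to N4 does not hold: at the transition state it is still closer to N4. The new ring bond shows a C7-C5 distance of 2.01 Å and a C7-C5 distance of 1.54 Å at the product end of the path.

Now the energies. Unless something else is named, an energy here is an electronic energy at ωB97M-V/def2-TZVP on geometries from B3LYP-D3(BJ)/def2-SVP in the gas phase, and a barrier is counted from the minimum at the reactant end of the path. For the step as a whole, the optimised end points give a reaction energy in electronic energy between the minima at the two ends of the path at ωB97M-V/def2-TZVP//B3LYP-D3(BJ)/def2-SVP in the gas phase that comes to 37.1 kcal/mol. The climb itself comes to a barrier of 84.9 kcal/mol in electronic energy above the minimum at the reactant end of the path at ωB97M-V/def2-TZVP//B3LYP-D3(BJ)/def2-SVP in the gas phase. The blind forecast of 78.0 kcal/mol for the barrier in electronic energy above the minimum at the reactant end of the path at ωB97M-V/def2-TZVP//B3LYP-D3(BJ)/def2-SVP in the gas phase lies 6.9 kcal/mol under the calculated value.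

Next, the bonding at the saddle point. The charges are IAO charges and the bond orders are of Wiberg's kind, in the IAO basis, at B3LYP-D3(BJ)/def2-SVP. The four bonds that form and break pair up this way: the bond order of O6-H4 at the transition state, 0.27, is smaller than that of C7-C5, 0.54, and the bond order of C9-C7 at the transition state, 0.25, is smaller than that of N4-H4, 0.61. The carbon-nitrogen and carbon-oxygen bonds have a bond order of 1.62 for C9-N4 at the transition state and a bond order of 1.34 for C5-O6.

The charges go atom by atom, each end of the pair side by side. The nitrogen shows a charge of -0.56 e on N4 at the reactant end of the path and a charge of -0.37 e on N4 at the transition state. The carbonyl oxygen shows a charge of -0.47 e on O6 at the reactant end of the path and a charge of -0.57 e on O6 at the transition state. The chain carbon that joins the ring shows a charge of -0.25 e on C7 at the reactant end of the path and a charge of -0.39 e on C7 at the transition state. The acid carbon shows a charge of 0.50 e on C5 at the reactant end of the path and a charge of 0.41 e on C5 at the transition state.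

Last question: how far has each bond come? For the two carbon-carbon bonds, C9-C7 has covered 75% of the way to its product bond order, and C7-C5 has covered 56% of the way to its product bond order. For the two bonds to hydrogen, N4-H4 has covered 38% of the way to its product bond order, and O6-H4 has covered 35% of the way to its product bond order. Along the path the bonds change in one stage. Along the path C9-C7 changes before N4-H4. On average the four forming and breaking bonds stand at 51% of their change in bond order at the transition state. The blind forecast that the transition state would be late does not hold: the saddle point is central.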